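In the formate ester `C[CH2:2][C@H:5](C(F)(F)F)[O:7][CH:9]=[O:3]`, C5 bears a hydrogen, the trifluoromethyl group, the ester oxygen O7 and the neighbouring carbon C2. C5 is a stereocentre, drawn with a single configuration. C2 holds the methyl group and two hydrogens, and one of these is named H2. O7 links C5 to the formyl carbon C9, and C9 carries the carbonyl oxygen O3 along with its own hydrogen. The chain H2, C2, C5, O7, C9, O3 therefore holds every atom that has to react.

Two eliminations start from this one ester. Drawn for the E-alkene, the reaction is `C[CH2:2][C@H:5](C(F)(F)F)[O:7][CH:9]=[O:3]>>C/[CH:2]=[CH:5]/C(F)(F)F.[O:7]=[CH:9][OH:3]`. Drawn for the Z-alkene, it is `C[CH2:2][C@H:5](C(F)(F)F)[O:7][CH:9]=[O:3]>>C/[CH:2]=[CH:5]\C(F)(F)F.[O:7]=[CH:9][OH:3]`. The bond changes are the same on both paths. H2-O3 forms, while H2-C2 and C5-O7 break. C2-C5 rises to a double bond, O7-C9 rises to a double bond, and C9-O3 drops to a single bond. The atom O3 thus becomes the hydroxyl oxygen of formic acid, `[O:7]=[CH:9][OH:3]`, and O7 becomes its carbonyl oxygen. The fork lies in the alkene alone, `C/C=C/C(F)(F)F` on one path and `C/C=C\C(F)(F)F` on the other. The E-alkene has the methyl and trifluoromethyl groups on opposite sides of the new double bond, and the Z-alkene has them on the same side.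

The forecaster reasoned that the electronic character of the transition state would be the same on both paths and would cancel. The forecaster pictured the methyl and trifluoromethyl groups well apart on the E-alkene path. It expected them to lie nearly eclipsed across C2-C5 on the Z-alkene path. It reasoned that the fluorine atoms would repel the methyl hydrogens at such close range. The forecaster argued that this penalty of the cis arrangement would be what remained between the paths. It thought that the penalty would already be present at the transition state. The forecaster expected that the E-alkene path would have the lower barrier, and it guessed a figure for the gap.

What follows is electronic energy at ωB97M-V/def2-TZVP on geometries from B3LYP-D3(BJ)/def2-SVP in the gas phase wherever nothing else is named, with each barrier counted from the reactant at its lowest located minimum. The blind forecast that the E-alkene path would have the lower barrier holds: the barrier in electronic energy above the reactant at its lowest located minimum at ωB97M-V/def2-TZVP//B3LYP-D3(BJ)/def2-SVP in the gas phase on the E-alkene path, 56.2 kcal/mol, is lower than that on the Z-alkene path, 57.7 kcal/mol. As to the size of the gap, the blind forecast of 1.8 kcal/mol for the gap by which the E-alkene path would lie below the other, both barriers taken in electronic energy above the reactant at its lowest located minimum at ωB97M-V/def2-TZVP//B3LYP-D3(BJ)/def2-SVP in the gas phase, came out 0.3 kcal/mol too large, which counts as a hit.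

In the calculation, the barrier in electronic energy above the reactant at its lowest located minimum at ωB97M-V/def2-TZVP//B3LYP-D3(BJ)/def2-SVP in the gas phase of the Z-alkene path lies 1.5 kcal/mol above that of the E-alkene path, and the E-alkene path is favoured over the Z-alkene path, of the paths computed.

What do the two saddle points look like? On each path the reacting atoms H2, C2, C5, O7, C9 and O3 form a ring of six atoms at the transition state. The bonds to follow around this ring are the one that forms at O3 and the two that break at C2 and C5. The bond orders are of Wiberg's kind, in the IAO basis, at B3LYP-D3(BJ)/def2-SVP. The two paths are about the same in the H2-O3 distance, the H2-C2 distance, the C5-O7 distance, the share of its change in bond order that H2-O3 has made, the share of its change in bond order that H2-C2 has made and the share of its change in bond order that C5-O7 has made, all at the transition state. As for the position along the reaction coordinate, the transition state is central in both paths. For the same two transition states, the barrier in electronic energy above the reactant at its lowest located minimum at B3LYP-D3(BJ)/def2-SVP in the gas phase on the E-alkene path, 51.8 kcal/mol, and that on the Z-alkene path, 52.4 kcal/mol, are about the same.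

The remaining question concerns the separated products. Each path delivers formic acid, and the partner molecule is the E-alkene on one path and the Z-alkene on the other. The reaction energy in electronic energy between the separate, relaxed molecules of the two sides at ωB97M-V/def2-TZVP//B3LYP-D3(BJ)/def2-SVP in the gas phase on the Z-alkene path, 18.1 kcal/mol, is higher than that on the E-alkene path, 16.0 kcal/mol.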